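Good, let us start with the ring of six reacting atoms, the place where the bonds change: `COC(=O)[c:9]1[cH:6][cH:1]o[cH:3]1.FC(F)[CH:5]=[O:4]>>COC(=O)[C:9]1=[CH:6][C@@H:1]2O[C@H:3]1[O:4][C@@H:5]2C(F)F`. Which atoms are they? C1, C6, C9 and C3 come from the ring of the ester `COC(=O)[c:9]1[cH:6][cH:1]o[cH:3]1`, while O4 and C5 are the carbonyl oxygen and carbon of the aldehyde `[O:4]=[CH:5]C(F)F`. And the substituents? The ester group stands on C9 and the difluoromethyl group on C5.

What must happen to turn these two molecules into the product? Two bonds form, C1-C5 and C3-O4. C5-O4 drops to a single bond. C1-C6 and C9-C3 each drop to a single bond, and C6-C9 rises to a double bond. The ring oxygen stays bonded to C1 and C3, and in the product it bridges them. The step drawn here, read from left to right, is a hetero-Diels-Alder reaction of a diene with a heterodienophile. The transition state is endo, with the difluoromethyl group as the reference.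

Now for today's topic: what do we mean by "the barrier"? One saddle point can be quoted as several different numbers, all of them correct. So you have two questions to keep in mind. How high is this saddle point, and how does the figure move from one level of theory to another? Before any figure, you need the convention. Unless something else is named, barriers are counted from the separated molecules and given in electronic energy, in the gas phase, at ωB97M-V/def2-TZVP//B3LYP-D3(BJ)/def2-SVP.

For this saddle point, the calculation gives a barrier that comes to 18.1 kcal/mol in electronic energy above the separated molecules at ωB97M-V/def2-TZVP//B3LYP-D3(BJ)/def2-SVP in the gas phase.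

What do other levels give on the same geometries? One set of structures, the saddle point and the minima on both sides as optimised at B3LYP-D3(BJ)/def2-SVP, gives a barrier in electronic energy above the separated molecules in the gas phase of 16.3 kcal/mol at B3LYP-D3(BJ)/def2-SVP, 21.5 kcal/mol at B3LYP/6-31G(d), 12.4 kcal/mol at PBE0-D3(BJ)/def2-SVP, 19.2 kcal/mol at ωB97X-D/6-311+G(d,p) and 18.1 kcal/mol at ωB97M-V/def2-TZVP.

Now take the level that produced the geometries as your reference, and go through the shifts one at a time. In electronic energy in the gas phase, the change from B3LYP-D3(BJ)/def2-SVP to B3LYP/6-31G(d)//B3LYP-D3(BJ)/def2-SVP raises the barrier, counted from the separated molecules, by 5.2 kcal/mol. Next, in electronic energy in the gas phase, the change from B3LYP-D3(BJ)/def2-SVP to ωB97X-D/6-311+G(d,p)//B3LYP-D3(BJ)/def2-SVP raises the barrier, counted from the separated molecules, by 2.9 kcal/mol. Then, in electronic energy in the gas phase, the change from B3LYP-D3(BJ)/def2-SVP to PBE0-D3(BJ)/def2-SVP//B3LYP-D3(BJ)/def2-SVP lowers the barrier, counted from the separated molecules, by 3.9 kcal/mol.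

Where does the step lead? The path ends with a reaction energy of 9.2 kcal/mol in electronic energy between the minima at the two ends of the path at B3LYP-D3(BJ)/def2-SVP in the gas phase. The same path has a reaction energy of 2.7 kcal/mol in electronic energy between the minima at the two ends of the path at ωB97M-V/def2-TZVP//B3LYP-D3(BJ)/def2-SVP in the gas phase.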